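We start with the step on the board: `OC/[C:2](=[CH:7]\CCCC[CH:9]=[CH2:1])[CH:5]=[CH2:8]>>OC[C:2]1=[CH:5][CH2:8][CH2:1][C@@H:9]2CCCC[C@@H:7]21`.

The forecaster thought of a diene and an alkene held in one chain. It reasoned that the diene would be the run C8, C5, C2, C7 and that the alkene C9, C1 would be its partner.

As drawn, from left to right, this step is an intramolecular Diels-Alder reaction.

Let us read the drawing slowly before we reach for any figure. C2 carries the hydroxymethyl group. Four methylene carbons link C7 to C9, and C8 and C1 are the two terminal methylene carbons. Two bonds form, C7-C9 and C8-C1. As drawn, C7-C2, C5-C8 and C9-C1 each drop to a single bond, and C2-C5 rises to a double bond. The product holds two six-membered rings that share one bond, and one of those rings keeps a double bond that bears the hydroxymethyl group.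

How high should the climb be? The forecaster reasoned that neither partner would be electronically activated. It expected the plain terminal alkene to offer no help. The hydroxymethyl group on C2 should donate only weakly. The forecaster judged that folding the tether into the reactive arrangement would add a further cost in free energy. The forecaster concluded that the enthalpic cost and this folding cost would both go into its figure for the barrier.

What about the shape of the saddle point? The forecaster reasoned that the tether would hold C7 and C9 close together. It expected those two carbons, as the more substituted and more radical-stabilizing termini, to carry the shorter and more advanced bond, but that reason is mistaken, since such termini tend to hold the radical character and bond later. On the same mistaken premise, it thought that C8-C1 would trail as the bond between the two terminal methylene carbons and would be the longer one. The forecaster assumed that both distances would stay above a full single bond with the diene only partly out of conjugation. The transition state should then be central.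

Now we turn to the calculation, and we begin by fixing our terms. Before any energy goes on the board: unless something else is named, an energy here is a free energy (low modes after Grimme, 1 M) at ωB97M-V/def2-TZVP on geometries from B3LYP-D3(BJ)/def2-SVP in the gas phase and a barrier is counted from the minimum at the reactant end of the path.

How high is the climb? The calculation arrives at a barrier of 28.8 kcal/mol in free energy (low modes after Grimme, 1 M) above the minimum at the reactant end of the path at ωB97M-V/def2-TZVP//B3LYP-D3(BJ)/def2-SVP in the gas phase. The blind forecast of 31.0 kcal/mol for the barrier in free energy (low modes after Grimme, 1 M) above the minimum at the reactant end of the path at ωB97M-V/def2-TZVP//B3LYP-D3(BJ)/def2-SVP in the gas phase was 2.2 kcal/mol too high. Over the whole step we write down a reaction energy that comes to -32.0 kcal/mol in free energy (low modes after Grimme, 1 M) between the minima at the two ends of the path at ωB97M-V/def2-TZVP//B3LYP-D3(BJ)/def2-SVP in the gas phase.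

Next come the distances, one at a time, beginning with the bond that closes the ring of the tether. The optimised structure has C7-C9 at 2.40 Å at the transition state. The forecast of 2.15 Å for C7-C9 was 0.25 Å too short. Now the bond between the two methylene ends. Here the same structure has C8-C1 at 2.17 Å. The forecast of 2.38 Å for C8-C1 was 0.21 Å too long. We can set the pair side by side: C7-C9 at the transition state, 2.40 Å, is longer than C8-C1, 2.17 Å. For scale, we add the finished rings, where the calculation has C7-C9 at 1.57 Å at the product end of the path and C8-C1 at 1.54 Å.

Distances are one gauge, and we want a second. A note on what we use for it: the charges are IAO charges and the bond orders are of Wiberg's kind, in the IAO basis, at B3LYP-D3(BJ)/def2-SVP.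

Let us take the four carbons that meet in new bonds, each at both places on the path. For the first ring-fusion carbon we write C7 with a charge of -0.11 e at the reactant end of the path, next to C7 with a charge of -0.12 e at the transition state. For the second we write C9 with a charge of -0.11 e at the reactant end of the path, next to C9 with a charge of -0.13 e at the transition state. One methylene end gives C8 with a charge of -0.29 e at the reactant end of the path, next to C8 with a charge of -0.25 e at the transition state. The other gives C1 with a charge of -0.30 e at the reactant end of the path, next to C1 with a charge of -0.27 e at the transition state.

Now the bonds themselves at the saddle point. The two new ones stand at C7-C9 with a bond order of 0.30 and C8-C1 with a bond order of 0.40. Along the diene, the calculation has C7-C2 with a bond order of 1.49, C2-C5 with a bond order of 1.34 and C5-C8 with a bond order of 1.49. The alkene has C9-C1 with a bond order of 1.53.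

How far have the new bonds come? C7-C9 has made 32% of its change in bond order, and C8-C1 has made 40% of its change in bond order. The two forming bonds have made 36% of their change in bond order on average. The calculation also has a synchronicity of 0.88 at the transition state. Along the path the bonds change in one stage. The blind forecast that the transition state would be central does not hold: this is an early transition state.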